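I start with what is drawn. The first molecule is `Cl[c:1]1o[cH:2][cH:9][cH:4]1`, a five-membered ring with one oxygen. C1 carries the chlorine and is bonded to the ring oxygen. C2 is the other carbon next to that oxygen, and it carries a hydrogen. C4 and C9 lie between them, C4 next to C1 and C9 next to C2. The second molecule is `COC(=O)[C:6](Br)=[CH2:7]`. Here C6 carries both the bromine and the methyl ester group. C7 is a plain methylene end.

Now the product, `COC(=O)[C@:6]1(Br)[C@@:1]2(Cl)O[C@H:2]([CH:9]=[CH:4]2)[CH2:7]1`. C1-C6 forms. C2-C7 forms. Those are the two new bonds. Inside the old ring, C1-C4 drops to a single bond and C9-C2 drops to a single bond. C4-C9 rises to a double bond. C6-C7 drops to a single bond. The ring oxygen now bridges C1 and C2. I note that the chlorine-bearing carbon is joined to the bromine-bearing carbon, and the two hydrogen-bearing ends are joined to each other.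

At the saddle point the reacting atoms form a ring of six atoms, and its shape is endo, with the ester carbonyl group s-cis to the C6-C7 double bond.

What is open? How high is the barrier at the level of the geometry? What do the other levels give on the same set of optimised structures? What does the dispersion term do to the barrier? I commit to the convention before any energy: the level is B3LYP-D3(BJ)/def2-SVP in the gas phase and the energies are given in electronic energy, unless something else is named; a barrier is counted from the separated molecules.

The barriers come next, and I take them all at once: with the saddle point and the minima on both sides kept as optimised at B3LYP-D3(BJ)/def2-SVP, the barrier in electronic energy above the separated molecules in the gas phase comes to 11.7 kcal/mol at B3LYP-D3(BJ)/def2-SVP, 22.5 kcal/mol at B3LYP/def2-SVP, 15.6 kcal/mol at B3LYP-D3(BJ)/def2-TZVP, 14.7 kcal/mol at M06-2X/6-31G(d) and 19.6 kcal/mol at ωB97X-D/def2-TZVP.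

Now the reaction energies, beginning with the geometry's own level. The two sides are separated by a reaction energy of -11.4 kcal/mol in electronic energy between the separate, relaxed molecules of the two sides at B3LYP-D3(BJ)/def2-SVP in the gas phase. Next to it I write a reaction energy of -0.2 kcal/mol in electronic energy between the separate, relaxed molecules of the two sides at B3LYP/def2-SVP//B3LYP-D3(BJ)/def2-SVP in the gas phase. With the other basis set I find a reaction energy of -6.1 kcal/mol in electronic energy between the separate, relaxed molecules of the two sides at B3LYP-D3(BJ)/def2-TZVP//B3LYP-D3(BJ)/def2-SVP in the gas phase. The next level in my order returns a reaction energy of -16.7 kcal/mol in electronic energy between the separate, relaxed molecules of the two sides at M06-2X/6-31G(d)//B3LYP-D3(BJ)/def2-SVP in the gas phase. To close this series I note a reaction energy of -10.5 kcal/mol in electronic energy between the separate, relaxed molecules of the two sides at ωB97X-D/def2-TZVP//B3LYP-D3(BJ)/def2-SVP in the gas phase.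

Now the shifts against the geometry's own level, in the same order. On the dispersion term: at B3LYP-D3(BJ)/def2-SVP, in electronic energy, the D3(BJ) dispersion term lowers the barrier, counted from the separated molecules, by 10.8 kcal/mol. On the basis set: in electronic energy in the gas phase, the change from B3LYP-D3(BJ)/def2-SVP to B3LYP-D3(BJ)/def2-TZVP//B3LYP-D3(BJ)/def2-SVP raises the barrier, counted from the separated molecules, by 3.9 kcal/mol. Then the next level: in electronic energy in the gas phase, the change from B3LYP-D3(BJ)/def2-SVP to M06-2X/6-31G(d)//B3LYP-D3(BJ)/def2-SVP raises the barrier, counted from the separated molecules, by 3.0 kcal/mol. One level remains: in electronic energy in the gas phase, the change from B3LYP-D3(BJ)/def2-SVP to ωB97X-D/def2-TZVP//B3LYP-D3(BJ)/def2-SVP raises the barrier, counted from the separated molecules, by 7.9 kcal/mol.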